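Which groups sit on the reacting atoms of `[CH2:8]=[S+:4][O-:9].C/[CH:7]=[CH:2]\c1cccnc1>>C[C@H:7]1[CH2:8][S:4][O:9][C@H:2]1c1cccnc1`, and which bonds does the step make and lose?

The step drawn here, read from left to right, is a 1,3-dipolar cycloaddition of a sulfine (a thiocarbonyl oxide) to an alkene.

The sulfine is a chain of three heavy atoms. C8 is a methylene end with two hydrogens and is double-bonded to S4, which carries the formal positive charge; S4 is single-bonded to O9, which carries the formal negative charge. The alkene partner has a methyl group and one hydrogen on C7, and a pyridine ring and one hydrogen on C2. The pyridine ring is attached through a carbon meta to its nitrogen, and the methyl group and the ring stand cis across the C7-C2 double bond as drawn. The product is one uncharged molecule built on a saturated five-membered ring of C7, C8, S4, O9 and C2. Two bonds form: C8-C7 joins the methylene end to the methyl-bearing carbon, and O9-C2 joins the oxygen to the pyridine-bearing carbon. C7-C2 drops to a single bond, and C8-S4 drops to a single bond; no link between labelled atoms is lost. C7 and C2 are both stereocentres in the product as drawn.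

Each reaction energy is taken between the separate, relaxed molecules of the two sides; one set of geometries, optimised at B3LYP-D3(BJ)/def2-SVP, serves both levels; the comparison is of electronic energies in the gas phase.

From B3LYP-D3(BJ)/def2-SVP to ωB97M-V/def2-TZVP this step's reaction energy goes from -44.6 kcal/mol to -36.5 kcal/mol; the shift is +8.1 kcal/mol.

For this class (512 counted steps), the shift has its median at +8.1 kcal/mol; +6.5 kcal/mol to +9.6 kcal/mol holds eight of ten; this step, one of those counted, lies inside that span.

Given a further step of the class, the class's rule gives that step's reaction energy at ωB97M-V/def2-TZVP as the one at B3LYP-D3(BJ)/def2-SVP plus 8.1 kcal/mol; 1.6 kcal/mol is the margin, as far as that span reaches from the median; the margin tells how well the one level can stand in for the other in this class, not how accurate either is.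

Worked on this step, -44.6 kcal/mol plus 8.1 kcal/mol makes -36.5 kcal/mol: the value at ωB97M-V/def2-TZVP, to the tenth.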